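Let's start with what you can see on the board. Here is the alkyne, `C1COC(C[C:2]#[CH:1])O1`, and here is the borane, `C1CO[BH:9]O1`. Both carry a five-membered ring with two oxygen atoms. In the alkyne, C1 is the terminal carbon of the triple bond and bears its own hydrogen. C2 is the inner carbon, and a methylene group links it to the ring carbon that stands between the two oxygens. In the borane, B9 is bonded to the two ring oxygens and to H9, so it has three neighbours. Now the right-hand side: `C1COC(C[C:2](=[CH2:1])[B:9]2OCCO2)O1`.

Compare the two drawings and read off the changes. C2-B9 forms, C1-H9 forms, and B9-H9 breaks. The triple bond C2-C1 is drawn as a double bond on the right. So B9 is bonded to the inner carbon C2 on the right, and H9 to the terminal carbon C1, which now bears two hydrogens, while C2 keeps its methylene group. The step drawn here, read from left to right, is a hydroboration of an alkyne by a free monomeric borane, boron and hydrogen adding to one side over four centres. The labels to keep in view are C1, C2, B9 and H9. The path runs in one stage.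

Two things about the values you are about to hear: unless something else is named, barriers are counted from the complex of the two partners and given in electronic energy, in the gas phase, at B3LYP-D3(BJ)/def2-SVP, and the bond orders are of Wiberg's kind, in the IAO basis.

Now walk along the path with your eye on B9, the atom that holds H9 on the left and C2 on the right. 49% of the way along the stretch of the path in which the bonds change, the electronic energy at B3LYP-D3(BJ)/def2-SVP in the gas phase lies 36.2 kcal/mol above the complex of the two partners; C2-B9 measures 1.84 Å (bond order 0.44), C1-H9 measures 1.82 Å (0.10), B9-H9 measures 1.25 Å (0.73).

Where does the transition state lie? 55% of the stretch of the path in which the bonds change lies before the transition state. How high does that saddle point stand? The calculation finds a barrier that comes to 37.3 kcal/mol above the complex of the two partners, in electronic energy at B3LYP-D3(BJ)/def2-SVP in the gas phase. Beside it stands a barrier that comes to 38.9 kcal/mol above the complex of the two partners, in electronic energy at ωB97M-V/def2-TZVP//B3LYP-D3(BJ)/def2-SVP in the gas phase. And is that transition state early or late? At the transition state the three forming and breaking bonds stand, on average, at 35% of their change in bond order; under 40% counts as early and over 60% as late, so it is early; the per cent of the stretch measures something else, the place on the way.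

Go on past the saddle point and look at H9, which is bonded to B9 on the left and to C1 on the right. 75% of the way along the stretch of the path in which the bonds change, the electronic energy at B3LYP-D3(BJ)/def2-SVP in the gas phase lies 20.1 kcal/mol above the complex of the two partners; C2-B9 measures 1.58 Å (bond order 0.80), C1-H9 measures 1.19 Å (0.66), B9-H9 measures 1.49 Å (0.23). The point at 75% of that stretch is not the path's end: its energy stands 65.2 kcal/mol above the minimum at the product end of the path. The step as a whole comes with a -45.1 kcal/mol reaction energy between the minima at the two ends of the path, in electronic energy at B3LYP-D3(BJ)/def2-SVP in the gas phase.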